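`C[Si](C)(C)[c:8]1c(=O)o[cH:1][cH:4][cH:2]1.Br[C:7]#[CH:5]>>C[Si](C)(C)[C@@:8]12C(=O)O[C@@H:1]([CH:4]=[CH:2]1)[CH:5]=[C:7]2Br`

`C[Si](C)(C)[c:8]1c(=O)o[cH:1][cH:4][cH:2]1.[CH:7]#[CH:5]>>C[Si](C)(C)[C@:8]12C(=O)O[C@H:1]([CH:4]=[CH:2]1)[CH:5]=[CH:7]2`

The pair shown is made of two reactions of a single class: from left to right as drawn, a Diels-Alder reaction of a 2-pyrone with an alkyne each time.

Common to both reactions is the pyrone on the left-hand side, a six-membered ring of five carbons and one oxygen that carries a trimethylsilyl group. In that ring, double bonds are drawn at C8-C2 and C4-C1, with the silyl group on C8 and the ring oxygen on C1. Its partner on the left-hand side is an alkyne: bromoethyne in the bromo member, ethyne in the hydrogen member, each with C7 and C5 joined by a triple bond. The right-hand side of each reaction is one molecule, a bridged bicyclic lactone. It has two bonds that the left-hand side lacks: C8-C7 forms and C1-C5 forms. No bond of the left-hand side is gone. As drawn, C8-C2 and C4-C1 each drop to a single bond, C2-C4 rises to a double bond, and the triple bond C7-C5 becomes a double bond. The one group that is changed stands on C7: a bromine atom in the bromo member, a hydrogen atom in the hydrogen member. On the left-hand side it sits on the alkyne carbon C7, directly on an atom whose bonds change. On the right-hand side it sits on that same atom, now an alkene carbon bound to C8 and doubly bound to C5.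

Lower means further towards the negative; at 1.0 kcal/mol or less apart, two reaction energies are too close to call; both reaction energies are defined alike: the difference between the separate, relaxed molecules of the two sides, with the left-hand side subtracted; reactants and products keep their gas-phase structures, and the solvent model is applied to these in a single-point calculation; the four reaction energies are electronic energies, computed at B3LYP-D3(BJ)/def2-SVP.

In the gas phase, -39.8 kcal/mol is computed as the reaction energy of the bromo member, -34.8 kcal/mol as that of the hydrogen member; the difference comes to 5.0 kcal/mol, and the lower value belongs to the bromo member.

The reaction energies in a conductor-like polarizable continuum model of acetonitrile are -38.1 kcal/mol (the bromo member) and -32.6 kcal/mol (the hydrogen member), so that the bromo member lies 5.5 kcal/mol lower.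

Subtracting the bromo member's reaction energy from the hydrogen member's gives the energy of a formal exchange: the hydrogen member's reaction forwards, the bromo member's backwards.

Putting the conductor-like model of acetonitrile in place of the gas phase shifts the bromo member's reaction energy by +1.7 kcal/mol and the hydrogen member's by +2.2 kcal/mol; the difference reads +5.0 kcal/mol in the gas phase and +5.5 kcal/mol in the conductor-like model of acetonitrile and so changes by 0.5 kcal/mol.

For this class the count runs over 533 pairs, which draw on 315 reactions: by size, reaction energies shift by 2.0 kcal/mol in the median and differences change by 0.5 kcal/mol; eight in ten differences change by no more than 0.9 kcal/mol; ranking is possible in the gas phase for 414 pairs: in the conductor-like model of acetonitrile the ranking comes out the same in 383, opposite in none, too close to call in 31; this pair was itself counted.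

Looking ahead to the next pair of this class, carry the difference in the gas phase over unchanged; eight times out of ten the difference in the conductor-like model of acetonitrile lies within 0.9 kcal/mol of that; the ranking is kept in 383 of 414 ranked pairs; single reaction energies are shifted at least twice as much, 2.0 kcal/mol against 0.5 kcal/mol in the median; what is measured is the change of medium, not the error of the continuum model.

The rule, applied to this pair, misses by 0.5 kcal/mol, within the 0.9 kcal/mol allowed; the ranking is the same both times: the bromo member lies lower in the gas phase and in the conductor-like model of acetonitrile.

How often such an estimate holds was counted on some computed cases of the class; for further cases it may hold less often.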